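In `[N-:9]=[N+:4]=[O:1].C/[CH:5]=[CH:3]/C1CCC1>>C[C@@H:5]1[O:1][N:4]=[N:9][C@H:3]1C1CCC1`, C5 of the alkene bears a methyl group and C3 bears a cyclobutyl group, a saturated four-membered ring, while each of these two carbons also carries one hydrogen. The drawing places the two carbon groups trans across the double bond. The other partner is an open chain of three atoms with N4 in the middle, O1 at one end and N9 at the other. N4 bears the formal positive charge and N9 the formal negative charge, O1 is formally neutral, and both bonds of the chain are drawn double. Neither end of the chain carries a substituent. The step drawn here, read from left to right, is a 1,3-dipolar cycloaddition of nitrous oxide to an alkene. Two bonds form, O1-C5 and N9-C3, and each joins an end of the chain to a carbon of the alkene. The ring that closes has five members: O1, N4, N9, C3 and C5. O1-N4 drops to a single bond, and C5-C3 drops to a single bond. In the drawn ring, N4 and N9 are joined by a double bond, the methyl group stands on the carbon bonded to O1, and the cyclobutyl group stands on the carbon bonded to N9. The cyclobutyl group is drawn unchanged on both sides, attached to C3, and the methyl group is drawn unchanged on C5. C3 and C5 each hold four different groups in the drawn ring. The setting, unless another is named: electronic energy, B3LYP-D3(BJ)/def2-SVP, the gas phase, with a barrier measured from the complex of the two partners. The bond orders are of Wiberg's kind, in the IAO basis and the charges are IAO charges. The pairs to watch are O1 with C5 and N9 with C3: at 1% of the stretch of the path in which the bonds change, the electronic energy at B3LYP-D3(BJ)/def2-SVP in the gas phase is 14.2 kcal/mol above the complex of the two partners, with O1-C5 at 2.49 Å (bond order 0.05), N9-C3 at 2.46 Å (0.05). Where does the transition state lie? The transition state comes at 44% of the stretch of the path in which the bonds change, and judged by how far the bond changes have come, the transition state is early. How high is the barrier? The calculation gives a 26.9 kcal/mol barrier at B3LYP-D3(BJ)/def2-SVP in the gas phase, in electronic energy, above the complex of the two partners, beside a 30.9 kcal/mol barrier at ωB97M-V/def2-TZVP//B3LYP-D3(BJ)/def2-SVP in the gas phase, in electronic energy, above the complex of the two partners. The path runs in one stage. What distances and bond orders do O1-C5 and N9-C3 show further along the path? At 73% of the stretch of the path in which the bonds change, the electronic energy at B3LYP-D3(BJ)/def2-SVP in the gas phase is 17.2 kcal/mol above the complex of the two partners, with O1-C5 at 1.84 Å (bond order 0.63), N9-C3 at 1.73 Å (0.77). From the point at 73% of that stretch the energy has 22.4 kcal/mol yet to fall to the minimum at the product end of the path. The step has a -5.2 kcal/mol reaction energy at B3LYP-D3(BJ)/def2-SVP in the gas phase, in electronic energy, between the minima at the two ends of the path.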